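Here is what we have on the board: `CC(=O)[N-:7]/[N+:3](C)=[N:6]/C.C/[CH:2]=[CH:5]/CC#N>>CC(=O)[N:7]1[N:3](C)[N:6](C)[C@H:5](CC#N)[C@H:2]1C`. N7 carries the acetyl group and the formal negative charge. N3, in the middle of the nitrogen chain, carries a methyl group and the formal positive charge, and N6 carries a methyl group. On the alkene, C2 bears a methyl group and C5 bears a cyanomethyl group. The new bonds we have to make are N6-C5 and N7-C2. The drawn product is a five-membered ring with three nitrogens in a row. As drawn, from left to right, this step is a 1,3-dipolar cycloaddition of an azimine to an alkene.

Before any numbers, we retell the forecaster's thinking. The forecaster reasoned that the acetyl group on N7 would stabilise the dipole and raise the barrier. The forecaster judged that a cyano group one carbon removed from the double bond would pull only weakly. The forecaster concluded that the alkene would be essentially unactivated and that the partners would be poorly matched. Substitution at both alkene carbons should add a further cost at the transition state. The forecaster argued that two strong carbon-nitrogen sigma bonds would replace one carbon-carbon pi bond and the weak delocalisation of the dipole. The step should therefore run clearly downhill, but three adjacent nitrogens with their lone pairs should give back part of that gain.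

Now we fix our convention: unless something else is named, an energy here is an electronic energy at ωB97M-V/def2-TZVP on geometries from B3LYP-D3(BJ)/def2-SVP in the gas phase, and a barrier is counted from the separated molecules. We begin with the bare saddle point and find a 12.4 kcal/mol barrier in electronic energy above the separated molecules at ωB97M-V/def2-TZVP//B3LYP-D3(BJ)/def2-SVP in the gas phase. The blind forecast of 23.0 kcal/mol for the barrier in electronic energy above the separated molecules at ωB97M-V/def2-TZVP//B3LYP-D3(BJ)/def2-SVP in the gas phase was 10.6 kcal/mol too high.

Now we walk through the kinds of energy. Zero-point energy brings us to a 14.3 kcal/mol barrier in electronic energy with zero-point energy above the separated molecules at ωB97M-V/def2-TZVP//B3LYP-D3(BJ)/def2-SVP in the gas phase. Enthalpy comes next, with a 13.4 kcal/mol barrier in enthalpy above the separated molecules at ωB97M-V/def2-TZVP//B3LYP-D3(BJ)/def2-SVP in the gas phase. Free energy then gives us a 28.6 kcal/mol barrier in free energy (harmonic, 1 atm) above the separated molecules at ωB97M-V/def2-TZVP//B3LYP-D3(BJ)/def2-SVP in the gas phase. The treatment after Grimme places each vibration's entropy between that of a harmonic oscillator and that of a free rotor, the closer to the rotor the softer the vibration, and it leaves zero-point energy and enthalpy harmonic. With it we have a 28.9 kcal/mol barrier in free energy (low modes after Grimme, 1 atm) above the separated molecules at ωB97M-V/def2-TZVP//B3LYP-D3(BJ)/def2-SVP in the gas phase. The standard state is the last choice in this series. Here we write down a 26.7 kcal/mol barrier in free energy (harmonic, 1 M) above the separated molecules at ωB97M-V/def2-TZVP//B3LYP-D3(BJ)/def2-SVP in the gas phase. Its partner on the board is a 27.0 kcal/mol barrier in free energy (low modes after Grimme, 1 M) above the separated molecules at ωB97M-V/def2-TZVP//B3LYP-D3(BJ)/def2-SVP in the gas phase.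

Now the zero itself, since the two partners also form a complex. From that complex the calculation finds a 20.7 kcal/mol barrier in electronic energy above the complex of the two partners at ωB97M-V/def2-TZVP//B3LYP-D3(BJ)/def2-SVP in the gas phase. The same zero offers a 23.9 kcal/mol barrier in free energy (low modes after Grimme, 1 atm) above the complex of the two partners at ωB97M-V/def2-TZVP//B3LYP-D3(BJ)/def2-SVP in the gas phase. How far apart do the two zeros lie?

Counted from the complex of the two partners the barrier in electronic energy at B3LYP-D3(BJ)/def2-SVP in the gas phase is 10.6 kcal/mol higher than counted from the separated molecules. One caution: in a basis of this size each partner borrows the other's basis functions once the two are close, which lowers the complex and the transition state by a few kcal/mol against the separated molecules (basis-set superposition).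

Where does the step lead? The step has a reaction energy of -31.9 kcal/mol in electronic energy between the minima at the two ends of the path at ωB97M-V/def2-TZVP//B3LYP-D3(BJ)/def2-SVP in the gas phase. We also note a reaction energy of -27.4 kcal/mol in electronic energy between the minima at the two ends of the path at B3LYP-D3(BJ)/def2-SVP in the gas phase. The calculation adds a reaction energy of -49.7 kcal/mol in electronic energy between the separate, relaxed molecules of the two sides at ωB97M-V/def2-TZVP//B3LYP-D3(BJ)/def2-SVP in the gas phase. The blind forecast of -31.0 kcal/mol for the reaction energy in electronic energy between the separate, relaxed molecules of the two sides at ωB97M-V/def2-TZVP//B3LYP-D3(BJ)/def2-SVP in the gas phase was 18.7 kcal/mol too high.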